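`C/[CH:1]=[C:2](\N)[NH:6][C:3]#N`

C1-C3 has to be made and N6-C3 has to be broken in this reaction: `C/[CH:1]=[C:2](\N)[NH:6][C:3]#N>>[H]/[N:6]=[C:2](\N)[CH:1](C)[C:3]#N`. What is called its class here: steps of two public data sets, computed anew, whose bonds form, break and change in order between the same elements and in the same pattern as this one's.

The starting material is a small open-chain molecule with one carbon-carbon double bond, between C1 and C2. C1 carries a methyl group and one hydrogen. C2 carries two nitrogens: a plain amino group and N6. N6 carries one hydrogen and the cyano group, attached through C3, which makes this end of the molecule a cyanamide.

Reading the two drawings side by side, a synthetic chemist sees a single molecule rearranging, with no reagent and no second partner. The cyano group leaves N6 and ends up on C1, the far end of the double bond. Both of these atoms are attached to C2, so the group crosses from one neighbour of C2 to the other. One bond forms in the step, C1-C3, and one breaks, N6-C3. Alongside these, N6-C2 rises to a double bond and C2-C1 drops to a single bond.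

The cyano group stays intact as drawn, with its carbon-nitrogen triple bond untouched. No hydrogen changes atoms, and the amino group and the methyl group stay where they were. At the saddle point the reacting atoms C1, C2, N6 and C3 form a ring of four atoms.

What is new in the product is an amidine, with N6 as its imine nitrogen, and a saturated C1 that bears the cyano group.

Gas phase, electronic energies, barriers from the minimum at the reactant end of the path; the geometries come from B3LYP-D3(BJ)/def2-SVP. 52.6 kcal/mol at M06-2X/def2-TZVP, 50.3 kcal/mol at ωB97M-V/def2-TZVP: this step's barrier moves by -2.3 kcal/mol between the two. For that change the class's median is -1.6 kcal/mol over 196 steps computed alike; eight of ten lie between -2.2 kcal/mol and 0.0 kcal/mol; this step lies under the lower end of that span. A next step of this class computed alike: its barrier at M06-2X/def2-TZVP plus the class's median, give or take 1.6 kcal/mol, is what to expect at ωB97M-V/def2-TZVP: it held in eight of ten or more of these steps. For this step the sum is 51.0 kcal/mol and the barrier at ωB97M-V/def2-TZVP 50.3 kcal/mol: 0.7 kcal/mol apart, within the allowance; the allowance is the longer of the span's two sides, so a step beyond the span's nearer end can still lie within the allowance; without the median added the miss is 2.3 kcal/mol; this step is itself among the 196 steps counted.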